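Start with what sits on the reacting atoms in `C/[CH:5]=[CH:4]/[CH-:1][N+:7]#[C:6]c1ccc(F)cc1>>C[C@H:5]1[CH:4]=[CH:1][N:7]=[C:6]1c1ccc(F)cc1`. C6 carries the para-fluorophenyl ring and is triply bonded to N7, which bears a formal positive charge. Next to N7 stands C1, with the formal negative charge, and C1 is joined to C4. C4 is double-bonded to C5, and C5 carries the methyl group. What must change on the way to the product as drawn? C6-C5 forms. C4-C5 drops to a single bond, C6-N7 drops to a double bond, and C1-C4 rises to a double bond. The product as drawn holds a five-membered ring.

As drawn, from left to right, this step is a 1,5-electrocyclisation of a C-vinyl nitrile ylide.

The saddle point of this step and the minima on both sides were optimised at B3LYP-D3(BJ)/def2-SVP in gas phase. Every other level you meet in this case is a single point on those structures. What do you want to know? How high is the barrier at the level of the optimisation? What do the other levels give on the same structures? And how far does each differ from the first value?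

Unless something else is named, barriers are counted from the reactant at its lowest located minimum and given in electronic energy, in the gas phase, at B3LYP-D3(BJ)/def2-SVP. In the calculation, this step has a barrier that comes to 12.0 kcal/mol above the reactant at its lowest located minimum, in electronic energy at B3LYP-D3(BJ)/def2-SVP in the gas phase.

Now hold the functional and change the basis set. That single point gives a barrier that comes to 10.6 kcal/mol above the reactant at its lowest located minimum, in electronic energy at B3LYP-D3(BJ)/6-31G(d)//B3LYP-D3(BJ)/def2-SVP in the gas phase. What happens with another functional on this same basis set? You get a barrier that comes to 11.8 kcal/mol above the reactant at its lowest located minimum, in electronic energy at M06-2X/6-31G(d)//B3LYP-D3(BJ)/def2-SVP in the gas phase. Now take a further functional, on the basis set of the optimisation. Here you read a barrier that comes to 11.6 kcal/mol above the reactant at its lowest located minimum, in electronic energy at ωB97X-D/def2-SVP//B3LYP-D3(BJ)/def2-SVP in the gas phase. Keep that functional and change the basis set once again. The step now has a barrier that comes to 11.2 kcal/mol above the reactant at its lowest located minimum, in electronic energy at ωB97X-D/def2-TZVP//B3LYP-D3(BJ)/def2-SVP in the gas phase. One functional remains, on that same basis set. It returns a barrier that comes to 9.1 kcal/mol above the reactant at its lowest located minimum, in electronic energy at ωB97M-V/def2-TZVP//B3LYP-D3(BJ)/def2-SVP in the gas phase.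

Now the energy of the whole step, from reactant to product. For the optimised structures, the calculation gives a reaction energy that comes to -39.1 kcal/mol between the reactant and the product, each at its lowest located minimum, in electronic energy at B3LYP-D3(BJ)/def2-SVP in the gas phase. Take the single points in the same order as before. The first gives a reaction energy that comes to -41.4 kcal/mol between the reactant and the product, each at its lowest located minimum, in electronic energy at B3LYP-D3(BJ)/6-31G(d)//B3LYP-D3(BJ)/def2-SVP in the gas phase. The second gives a reaction energy that comes to -47.7 kcal/mol between the reactant and the product, each at its lowest located minimum, in electronic energy at M06-2X/6-31G(d)//B3LYP-D3(BJ)/def2-SVP in the gas phase. The third gives a reaction energy that comes to -47.0 kcal/mol between the reactant and the product, each at its lowest located minimum, in electronic energy at ωB97X-D/def2-SVP//B3LYP-D3(BJ)/def2-SVP in the gas phase. Next you find a reaction energy that comes to -45.8 kcal/mol between the reactant and the product, each at its lowest located minimum, in electronic energy at ωB97X-D/def2-TZVP//B3LYP-D3(BJ)/def2-SVP in the gas phase. The final single point gives a reaction energy that comes to -48.2 kcal/mol between the reactant and the product, each at its lowest located minimum, in electronic energy at ωB97M-V/def2-TZVP//B3LYP-D3(BJ)/def2-SVP in the gas phase.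

How far, then, does each barrier differ from the first one? Go through the levels in the same order and write each difference down. From B3LYP-D3(BJ)/def2-SVP to B3LYP-D3(BJ)/6-31G(d)//B3LYP-D3(BJ)/def2-SVP the barrier, counted from the reactant at its lowest located minimum, falls by 1.4 kcal/mol; both barriers are in electronic energy in the gas phase. Turn to the next level: from B3LYP-D3(BJ)/def2-SVP to M06-2X/6-31G(d)//B3LYP-D3(BJ)/def2-SVP the barrier, counted from the reactant at its lowest located minimum, moves by 0.2 kcal/mol: the two values count as about the same; both barriers are in electronic energy in the gas phase. Then take the pair that shares a functional, beginning with its first member: from B3LYP-D3(BJ)/def2-SVP to ωB97X-D/def2-SVP//B3LYP-D3(BJ)/def2-SVP the barrier, counted from the reactant at its lowest located minimum, moves by 0.4 kcal/mol: the two values count as about the same; both barriers are in electronic energy in the gas phase. Its second member comes next: from B3LYP-D3(BJ)/def2-SVP to ωB97X-D/def2-TZVP//B3LYP-D3(BJ)/def2-SVP the barrier, counted from the reactant at its lowest located minimum, moves by 0.8 kcal/mol: the two values count as about the same; both barriers are in electronic energy in the gas phase. And for the remaining level, from B3LYP-D3(BJ)/def2-SVP to ωB97M-V/def2-TZVP//B3LYP-D3(BJ)/def2-SVP the barrier, counted from the reactant at its lowest located minimum, falls by 2.9 kcal/mol; both barriers are in electronic energy in the gas phase.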